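`C/[N:8]=[N+:1](\C)[N-:4]C(=O)C(F)(F)F.COC[C:5]#[CH:3]`

The trifluoroacetyl group sits directly on N4, one end of the three-nitrogen chain in `C/[N:8]=[N+:1](\C)[N-:4]C(=O)C(F)(F)F`, and N4 carries the formal negative charge. The middle nitrogen, N1, carries a methyl group and the formal positive charge. The other end, N8, carries a second methyl group and is drawn with a double bond to N1. The two ends of the chain differ: N4 has a carbonyl carbon as its neighbour, N8 a methyl carbon. The alkyne `COC[C:5]#[CH:3]` is uneven as well. C3 is the terminal carbon and carries one hydrogen. C5 carries a methylene group, and that methylene carries the methoxy oxygen.

The reaction as drawn is `C/[N:8]=[N+:1](\C)[N-:4]C(=O)C(F)(F)F.COC[C:5]#[CH:3]>>COC[C:5]1=[CH:3][N:4](C(=O)C(F)(F)F)[N:1](C)[N:8]1C`.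

As drawn, from left to right, this step is a 1,3-dipolar cycloaddition of an azimine to an alkyne.

Reading the two sides against each other, N8-C5 forms and N4-C3 forms, so two bonds form in this step. N8-N1 drops to a single bond, and C5-C3 goes from a triple bond to a double bond. The product holds a ring of five atoms, with the trifluoroacetyl group on a ring nitrogen and the methoxymethyl chain on a ring carbon. Both methyl groups stay on their nitrogens. What is open is how the two new bonds share the work, and where along the path the highest point sits.

Unless something else is named, an energy here is an electronic energy at B3LYP-D3(BJ)/def2-SVP in the gas phase, and a barrier is counted from the complex of the two partners. In the same way, the charges are IAO charges and the bond orders are of Wiberg's kind, in the IAO basis.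

Take the two gaps, N8-C5 and N4-C3. At 3% of the stretch of the path in which the bonds change the electronic energy at B3LYP-D3(BJ)/def2-SVP in the gas phase is 8.2 kcal/mol above the complex of the two partners, with N8-C5 at 2.59 Å (bond order 0.07), N4-C3 at 2.52 Å (0.07).

Where does the transition state lie? The transition state comes at 40% of the stretch of the path in which the bonds change. Judged by how far the bond changes have come, the transition state is early. The climb to that transition state comes to a barrier of 16.1 kcal/mol in electronic energy above the complex of the two partners at B3LYP-D3(BJ)/def2-SVP in the gas phase. Right beside it, the calculation gives a barrier of 19.2 kcal/mol in electronic energy above the complex of the two partners at ωB97M-V/def2-TZVP//B3LYP-D3(BJ)/def2-SVP in the gas phase.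

Do N4-C3 and N8-C5 change together, or one after the other? Along the path N4-C3 and N8-C5 change together. Along the path the bonds change in one stage.

Which of the two has come further at the transition state? N4-C3 and N8-C5 are about equally far along at the transition state.

At what point of the stretch does each new bond reach the middle of its change? N8-C5 reaches half of its change at 56% of the stretch of the path in which the bonds change, and N4-C3 reaches half of its change at 54% of that stretch.

Look again at N8-C5 and N4-C3. At 49% of the stretch of the path in which the bonds change the electronic energy at B3LYP-D3(BJ)/def2-SVP in the gas phase is 14.9 kcal/mol above the complex of the two partners, with N8-C5 at 2.06 Å (bond order 0.46), N4-C3 at 2.02 Å (0.44).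

At 49% of that stretch the path is not yet at its end: the energy there lies 65.8 kcal/mol above the minimum at the product end of the path. The step comes out with a -50.9 kcal/mol reaction energy in electronic energy between the minima at the two ends of the path at B3LYP-D3(BJ)/def2-SVP in the gas phase.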